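Which bonds have to change in `COC(=O)c1ccc([SiH2:2][C:8](C)=[O:6])cc1>>COC(=O)c1ccc([SiH2:2][O:6][C:8]C)cc1`?

Si2-O6 has to form, and Si2-C8 has to break. The step drawn here, read from left to right, is a 1,2-shift of silicon from carbon to oxygen in an acylsilane. Look at the left side, the acylsilane, patiently and atom by atom. It is built on a benzene ring of six carbons, with two substituents standing opposite each other. One of them is a methyl ester group. The other is a silyl group, whose silicon, Si2, has four neighbours: a ring carbon, two hydrogens and the acyl carbon C8. C8 has three neighbours: Si2, O6 and the carbon of a methyl group. It is doubly bonded to O6, and C8 is the one neighbour that O6 has.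

Now the right side, the product. Si2 again has four neighbours, with O6 in the place of C8. O6 now links Si2 and C8, and C8-O6 drops to a single bond. C8 has two neighbours, O6 and the methyl carbon, and it bears no hydrogen. As drawn, C8 is a carbene carbon, and the product is a siloxycarbene. Neither structure carries a formal charge.

Reaction energies are differences between the reactant and the product, each at its lowest located minimum; electronic energies in the gas phase are used throughout; one set of geometries, optimised at B3LYP-D3(BJ)/def2-SVP, serves both levels. From B3LYP/def2-SVP to B3LYP-D3(BJ)/def2-SVP this step's reaction energy goes from 32.0 kcal/mol to 32.9 kcal/mol: the reaction energy shifts by +0.9 kcal/mol. Among the 105 steps counted for this class, the median shift is +1.8 kcal/mol, with eight of ten between +0.9 kcal/mol and +2.8 kcal/mol; this step, one of those counted, lies at the lower end of that span. On a further step of the class, the estimate of the reaction energy at B3LYP-D3(BJ)/def2-SVP is the value at B3LYP/def2-SVP plus 1.8 kcal/mol; 1.0 kcal/mol is the margin, that span's farthest reach from its median; it is the shift's spread that the margin measures: how near either level comes to the true value is another matter. On this step: 32.0 kcal/mol plus 1.8 kcal/mol gives 33.8 kcal/mol; the value computed at B3LYP-D3(BJ)/def2-SVP is 32.9 kcal/mol; the two values lie 0.9 kcal/mol apart, inside the margin.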